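Bonds to make and break in `CO[B:4](OC)[CH2:3][CH:6]=[CH2:9].C=C[CH:1]=[O:8]>>C=C[C@H:1]([CH2:9][CH:6]=[CH2:3])[O:8][B:4](OC)OC`: C9-C1 forms, B4-O8 forms, C3-B4 breaks. The step drawn here, read from left to right, is an allylboration of an aldehyde.

Partner one is `[CH2:9]=[CH:6][CH2:3][B:4](OC)OC`, dimethyl allylboronate. B4 carries two methoxy groups and the allyl chain. That chain runs from C3, a methylene carbon bonded to boron, through C6, which bears one hydrogen, to C9, a terminal methylene carbon. As drawn, C6-C3 is a single bond and C9-C6 is the double bond. Partner two is `C=C[CH:1]=[O:8]`, acrolein. C1 is its carbonyl carbon, with O8 as the carbonyl oxygen, and C1 bears one hydrogen and a vinyl group.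

Watch the chain: the new carbon-carbon bond lands on C9, the end of the allyl chain that carries no boron, while boron leaves C3 and takes up O8. In the same step, C6-C3 rises to a double bond and C9-C6 drops to a single bond. O8-C1 drops to a single bond as well. At the saddle point the reacting atoms C1, O8, B4, C3, C6 and C9 form a ring of six atoms, in a boat shape.

The product is `[CH2:3]=[CH:6][CH2:9][C@@H:1](C=C)[O:8][B:4](OC)OC`, a borate. B4 now bears three oxygens, O8 and the two methoxy oxygens. C1 is a stereocentre as drawn, bearing hydrogen, O8, the vinyl group and the new allyl chain through C9, and C3 is now a terminal methylene carbon.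

On geometries from B3LYP-D3(BJ)/def2-SVP throughout: electronic energies in the gas phase, with barriers from the separated molecules. Between B3LYP/def2-SVP and B3LYP-D3(BJ)/def2-SVP this step's barrier moves by -7.9 kcal/mol: from 12.6 kcal/mol to 4.7 kcal/mol. The class's own record, 70 steps computed alike: a median move of -9.2 kcal/mol, eight of ten from -10.1 kcal/mol to -7.9 kcal/mol: this step lies at the upper edge of that span. For a next step of this class computed alike: add the class's median to the barrier at B3LYP/def2-SVP and allow for 1.3 kcal/mol: in eight of ten or more of these steps the sum lay that near the barrier at B3LYP-D3(BJ)/def2-SVP. For this step the sum is 3.4 kcal/mol and the barrier at B3LYP-D3(BJ)/def2-SVP 4.7 kcal/mol: 1.3 kcal/mol apart, within the allowance; without the median added the miss is 7.9 kcal/mol; this step is itself among the 70 steps counted. This step's barrier is better taken from ωB97M-V/def2-TZVP, which on the same geometries gives 12.3 kcal/mol.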